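`[cH:11]1[cH:10][n:1][n:4][cH:5][n:6]1.O=C(C(F)(F)F)[CH:7]=[CH2:8]`

The ring carbon C5 sits between two nitrogens, N4 and N6, while the ring carbon C10 is bonded to N1 and to C11, and N1 and N4 are neighbours in the ring. On the alkene, C7 carries the trifluoroacetyl group and C8 is an unsubstituted methylene end. The step as drawn is `[cH:11]1[cH:10][n:1][n:4][cH:5][n:6]1.O=C(C(F)(F)F)[CH:7]=[CH2:8]>>O=C(C(F)(F)F)[C@@H:7]1[C@@H:10]2[CH:11]=[N:6][C@@H:5]([N:4]=[N:1]2)[CH2:8]1`. The step drawn here, read from left to right, is a Diels-Alder reaction of an azine with an alkene.

Two bonds form, C10-C7 and C5-C8, and these join C10 and C5 by a two-carbon bridge of C7 and C8. In the drawn product N1-N4 and C11-N6 are double bonds, and C7-C8 is a single bond.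

The forecaster reasoned that both partners would be poor in electrons and that neither would serve as a good donor. The forecaster concluded that the frontier-orbital gap should be wide and that the barrier should be high. The forecaster argued that the ring would give up its stabilization on the way to the transition state. The forecaster expected C5-C8 to change before C10-C7. It reasoned that C8 would be the open end of the alkene and, probably mistakenly, that C5 would be the most electrophilic ring carbon (nucleophiles usually add to this ring at C11). It reasoned that the acyl group on C7 and a weaker pull at C10 would hold C10-C7 back. The forecaster judged that this lag should stay moderate and that the path should run in one stage. The forecaster concluded that the transition state would sit midway between complex and product.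

The setting, unless another is named: electronic energy, B3LYP-D3(BJ)/def2-SVP, the gas phase, with a barrier measured from the complex of the two partners. By bond order is meant the Wiberg bond order in the IAO basis, by charge the IAO charge.

The atoms to watch are C10, C7, C5 and C8: at 2% of the stretch of the path in which the bonds change, the electronic energy at B3LYP-D3(BJ)/def2-SVP in the gas phase is 7.1 kcal/mol above the complex of the two partners, with C10-C7 at 2.71 Å (bond order 0.04), C5-C8 at 2.55 Å (0.07). How many stages does the path have? The blind forecast that the path would run in one stage holds: the path has a single stage.

Where does the transition state lie? The transition state comes at 52% of the stretch of the path in which the bonds change. The blind forecast that the transition state would be central holds: the two forming bonds have made 42% of their change in bond order at the transition state, on average: by that measure (under 40% early, over 60% late) it is central; where it lies on the way, in per cent of the stretch, is another measure.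

How high is that saddle point? The calculation has a barrier of 22.3 kcal/mol in electronic energy above the complex of the two partners at ωB97M-V/def2-TZVP//B3LYP-D3(BJ)/def2-SVP in the gas phase, and at the level of the geometry a barrier of 20.2 kcal/mol in electronic energy above the complex of the two partners at B3LYP-D3(BJ)/def2-SVP in the gas phase. The blind forecast of 27.0 kcal/mol for the barrier in electronic energy above the complex of the two partners at B3LYP-D3(BJ)/def2-SVP in the gas phase came out 6.8 kcal/mol too high.

Where along the stretch does each new bond reach its midpoint? C5-C8 is half changed at 53% of the stretch of the path in which the bonds change, and C10-C7 is half changed at 63% of that stretch. The blind forecast that C5-C8 would change before C10-C7 along the path has the numbers leaning in its favour: they put C5-C8 ahead, though not by enough on every measure for a firm call.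

Next come C10-C7 and C5-C8 once again: at 73% of the stretch of the path in which the bonds change, the electronic energy at B3LYP-D3(BJ)/def2-SVP in the gas phase is 13.7 kcal/mol above the complex of the two partners, with C10-C7 at 2.06 Å (bond order 0.58), C5-C8 at 1.76 Å (0.76). At 73% of that stretch the path is not yet at its end: the energy there lies 20.8 kcal/mol above the minimum at the product end of the path. The step as a whole has a -7.1 kcal/mol reaction energy in electronic energy between the minima at the two ends of the path at B3LYP-D3(BJ)/def2-SVP in the gas phase. For steps of this kind the more reliable ωB97M-V/def2-TZVP puts the reaction energy about 6 kcal/mol lower than B3LYP-D3(BJ)/def2-SVP does, which would make it about -13 kcal/mol for this step.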